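Take the step `C=C[O-:6].C[C:2](=[CH2:7])[CH:1]=[O:3]>>C=C[O:6][CH2:7]/[C:2](C)=[CH:1]/[O-:3]` and begin with what sits around the reacting atoms. O6 carries the negative charge and is bonded to a vinyl group. C7 is a bare terminal methylene, double-bonded to C2. C2 carries a methyl group and is joined to C1, the aldehyde carbon, which is double-bonded to O3. What has to change? One bond forms, O6-C7. C7-C2 drops to a single bond, C2-C1 rises to a double bond and C1-O3 drops to a single bond. As drawn, the negative charge ends on O3. The step drawn here, read from left to right, is a conjugate addition to an unsaturated carbonyl compound.

What should you expect from these structures alone? The forecaster reasoned that the charge of the anion is shared between O6 and the terminal vinyl carbon, and that bonding through oxygen would give up part of that sharing. The forecaster expected C7 to be open to attack. It expected the methyl group on C2 to lower the electrophilicity of C7 slightly. The forecaster reasoned that the saddle point would be somewhat less well solvated than the starting anion, and that this would add to the barrier. The forecaster concluded that the barrier would stay under that of a neutral addition but would not be trivial.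

And the overall energy change? The forecaster reasoned that a new single bond at the cost of one pi bond would be favourable, and that conjugation with the new C2-C1 double bond would stabilise the product charge. It expected the lost delocalisation in the nucleophile and the weaker solvation of a larger anion to work against this. The forecaster concluded that the step would be downhill.

Now you can turn to the calculation. For everything that comes next, the level is ωB97M-V/def2-TZVP//B3LYP-D3(BJ)/ma-def2-SVP (with p functions on hydrogen) in a conductor-like polarizable continuum model of dimethyl sulfoxide and the energies are given in electronic energy, unless something else is named; a barrier is counted from the separated molecules; the geometries were optimised in that medium too.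

How high is the saddle point? The calculation finds a 4.3 kcal/mol barrier in electronic energy above the separated molecules at ωB97M-V/def2-TZVP//B3LYP-D3(BJ)/ma-def2-SVP (with p functions on hydrogen) in a conductor-like polarizable continuum model of dimethyl sulfoxide. The blind forecast of 13.0 kcal/mol for the barrier in electronic energy above the separated molecules at ωB97M-V/def2-TZVP//B3LYP-D3(BJ)/ma-def2-SVP (with p functions on hydrogen) in a conductor-like polarizable continuum model of dimethyl sulfoxide came out 8.7 kcal/mol too high.

But that is only one kind of energy. Zero-point energy is the vibrational energy that a molecule keeps even at absolute zero. Include it, and you have a 5.9 kcal/mol barrier in electronic energy with zero-point energy above the separated molecules at ωB97M-V/def2-TZVP//B3LYP-D3(BJ)/ma-def2-SVP (with p functions on hydrogen) in a conductor-like polarizable continuum model of dimethyl sulfoxide. What about enthalpy? There you meet a 5.5 kcal/mol barrier in enthalpy above the separated molecules at ωB97M-V/def2-TZVP//B3LYP-D3(BJ)/ma-def2-SVP (with p functions on hydrogen) in a conductor-like polarizable continuum model of dimethyl sulfoxide. Free energy comes next, and the harmonic treatment yields a 17.0 kcal/mol barrier in free energy (harmonic, 1 atm) above the separated molecules at ωB97M-V/def2-TZVP//B3LYP-D3(BJ)/ma-def2-SVP (with p functions on hydrogen) in a conductor-like polarizable continuum model of dimethyl sulfoxide. Treat the low modes after Grimme, and you read a 17.6 kcal/mol barrier in free energy (low modes after Grimme, 1 atm) above the separated molecules at ωB97M-V/def2-TZVP//B3LYP-D3(BJ)/ma-def2-SVP (with p functions on hydrogen) in a conductor-like polarizable continuum model of dimethyl sulfoxide. Now change the standard state. The harmonic treatment then stands at a 15.1 kcal/mol barrier in free energy (harmonic, 1 M) above the separated molecules at ωB97M-V/def2-TZVP//B3LYP-D3(BJ)/ma-def2-SVP (with p functions on hydrogen) in a conductor-like polarizable continuum model of dimethyl sulfoxide, and the Grimme treatment gives a 15.7 kcal/mol barrier in free energy (low modes after Grimme, 1 M) above the separated molecules at ωB97M-V/def2-TZVP//B3LYP-D3(BJ)/ma-def2-SVP (with p functions on hydrogen) in a conductor-like polarizable continuum model of dimethyl sulfoxide.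

What do other levels say on the same structures? On the geometries optimised at B3LYP-D3(BJ)/ma-def2-SVP (with p functions on hydrogen), the saddle point's and those of the minima on both sides, the barrier in electronic energy above the separated molecules in a conductor-like polarizable continuum model of dimethyl sulfoxide comes to 3.0 kcal/mol at B3LYP-D3(BJ)/ma-def2-SVP (with p functions on hydrogen), 4.3 kcal/mol at M06-2X/def2-TZVP, 5.0 kcal/mol at ωB97X-D/def2-TZVP and 4.3 kcal/mol at ωB97M-V/def2-TZVP.

What does the medium do to the climb? Going from the gas phase to a conductor-like polarizable continuum model of dichloromethane at B3LYP-D3(BJ)/ma-def2-SVP (with p functions on hydrogen), both on the geometries optimised in a conductor-like polarizable continuum model of dimethyl sulfoxide, in electronic energy, raises the barrier, counted from the separated molecules, by 16.3 kcal/mol. Next, going from the gas phase to a conductor-like polarizable continuum model of dimethyl sulfoxide at B3LYP-D3(BJ)/ma-def2-SVP (with p functions on hydrogen), both on the geometries optimised in a conductor-like polarizable continuum model of dimethyl sulfoxide, in electronic energy, raises the barrier, counted from the separated molecules, by 18.1 kcal/mol. Finally, going from the gas phase to a conductor-like polarizable continuum model of water at B3LYP-D3(BJ)/ma-def2-SVP (with p functions on hydrogen), both on the geometries optimised in a conductor-like polarizable continuum model of dimethyl sulfoxide, in electronic energy, raises the barrier, counted from the separated molecules, by 18.3 kcal/mol.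

Where does the step lead? The path ends with a reaction energy in electronic energy between the minima at the two ends of the path at ωB97M-V/def2-TZVP//B3LYP-D3(BJ)/ma-def2-SVP (with p functions on hydrogen) in a conductor-like polarizable continuum model of dimethyl sulfoxide that comes to -0.9 kcal/mol. The calculation also has a reaction energy in electronic energy between the minima at the two ends of the path at B3LYP-D3(BJ)/ma-def2-SVP (with p functions on hydrogen) in a conductor-like polarizable continuum model of dimethyl sulfoxide that comes to 0.4 kcal/mol. It further holds a reaction energy in electronic energy between the separate, relaxed molecules of the two sides at ωB97M-V/def2-TZVP//B3LYP-D3(BJ)/ma-def2-SVP (with p functions on hydrogen) in a conductor-like polarizable continuum model of dimethyl sulfoxide that comes to -3.5 kcal/mol. The blind forecast of -7.0 kcal/mol for the reaction energy in electronic energy between the separate, relaxed molecules of the two sides at ωB97M-V/def2-TZVP//B3LYP-D3(BJ)/ma-def2-SVP (with p functions on hydrogen) in a conductor-like polarizable continuum model of dimethyl sulfoxide came out 3.5 kcal/mol too low.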